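Start with the neighbours of the moving part: a nitro group sits on the benzene ring, and a cyclohexyl ring sits on a nitrogen of the five-membered imidazole ring. Here is the molecule: `[O-][N+:9](=[O:4])[c:11]1[cH:8]cc[cH:5][c:10]1-[c:6]1[n:2](C2CCCC[CH2:1]2)cn[cH:3]1`. The moving part is C10-C6, the bond joining those rings. The motion is the passage of two joined aromatic rings through one plane. Of the four atoms beside the axis, C11 bears a nitro group, C5 bears a hydrogen, N2 bears a branched alkyl carbon and C3 bears a hydrogen. A neural network potential, OrbMol v2, supplied both geometries and energies.

The forecaster took the ring pair to cross through the easier flat form, with the nitro group facing the hydrogen on C3 and the cyclohexyl facing the hydrogen on C5, and judged the crossing of nitro against cyclohexyl much worse. At the start, the forecaster pictured both groups pushing the rings far apart, yet stopping short of a right angle, as some conjugation survived and a nitro oxygen could lean towards the imidazole ring. On the way to flat, the forecaster saw the nitro group turning almost perpendicular to its own ring, at limited cost as it was already partly twisted, with its oxygens then flanking the hydrogen on C3 in a weakly attractive contact. On the other side, the forecaster thought the cyclohexyl methine and its neighbouring ring hydrogens would press against the hydrogen on C5, although the cyclohexyl could rotate to soften that contact. The forecaster then counted on the five-membered ring splaying its substituents outward, on the central bond and angles giving way, and on regained conjugation between the rings, and settled on a moderate barrier.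

First the route. At the saddle point C11 faces C3 and C5 faces N2. The passage with C11 facing N2 was not computed. Next the shape. The angle between the two ring planes goes from about 80° before the turn to 0° at the saddle point and to about 80° after the turn. The guess for the twist at the start, 66°, lay about 14° too narrow. The torsion C11-C10-C6-N2 measures 180° at the saddle point. C10-C6 stays at 1.48 Å throughout. Before the turn the angle C5-C10-C6 is 120°, at the saddle point 124°, after the turn 120°. A turn about N9-C11 comes with the motion. Then the contacts. Where C11 passes C3, N9···H3 closes to 2.26 Å at the saddle point. At the saddle point, where C5 meets N2, H5···H1 is down to 1.86 Å. The potential's training target was ωB97M-V/def2-TZVPD, which it reproduces approximately. Now the energies. Read electronic energy, gas phase, counted from the starting minimum. The path climbs to a saddle point 12.2 kcal/mol above the start. Only one starting conformer was followed. The forecast of 9.5 kcal/mol for the barrier was 2.7 kcal/mol too low. End minus start comes to 0.0 kcal/mol, and the two count as level.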